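Let us start with what the forecaster has on the board, and what it lacks. It has the two drawn structures, the reactant `C/[CH:1]=[CH:5]/[CH2:10][O:2][c:9]1cc[c:6]([N+](=O)[O-])[cH:4][cH:7]1` and the product `C=C[C@@H](C)[C@H]1C=C([N+](=O)[O-])C=CC1=O`, the list of bonds that change, and the word boat for the shape of the transition state. It has no energy, no length and no bond order from any calculation.

We read the drawing ourselves. An ether oxygen, O2, links the ring carbon C9 to the methylene carbon C10. From C10 the chain runs through C5 to C1, and C1 carries the methyl group. C7 is the ring carbon next to C9, and the nitro group sits on C6, across the ring from the oxygen. In this step C7-C1 forms and O2-C10 breaks. Six atoms make up the ring at the transition state: O2, C9, C7, C1, C5 and C10. In the product C9-O2 and C5-C10 rise to double bonds, C1-C5 drops to a single bond, and the six-membered carbon ring is drawn as a dienone.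

Now the forecast. The forecaster reasoned that giving up the ring's sextet would make this shift costlier than an aliphatic one. It expected the boat to lie above the chair, since the two three-atom fragments would be eclipsed and the termini would overlap poorly. The methyl group on C1 should, in the forecaster's view, push the barrier up and lengthen the forming bond. The forecaster thought that the nitro group would make C7 a poorer nucleophilic partner and O2 a better leaving group, and that the two effects would cancel. On geometry, it expected bond breaking to run ahead of bond making, with the carbon-oxygen bond stretched and the new carbon-carbon bond still long. The forecaster judged that the transition state would look like neither side, and its guess was central.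

We turn to the optimised saddle point, beginning with the geometry. The new bond appears as C7-C1 measuring 2.28 Å at the transition state, on its way to C7-C1 measuring 1.57 Å at the product end of the path. On that distance, the blind forecast of 2.30 Å for C7-C1 at the transition state came out 0.02 Å too long, which counts as a hit. The ether bond starts as O2-C10 measuring 1.43 Å at the reactant end of the path, and the calculation finds O2-C10 measuring 2.39 Å at the transition state. The forecast of 1.95 Å for O2-C10 came out 0.44 Å too short.

How high is the saddle point? A word on conventions: barriers are counted from the reactant at its lowest located minimum; unless something else is named they are given in electronic energy, in the gas phase, at ωB97M-V/def2-TZVP//B3LYP-D3(BJ)/def2-SVP. The climb comes out as a barrier of 43.3 kcal/mol in electronic energy above the reactant at its lowest located minimum at ωB97M-V/def2-TZVP//B3LYP-D3(BJ)/def2-SVP in the gas phase. For the energy, then, the blind forecast of 36.0 kcal/mol for the barrier in electronic energy above the reactant at its lowest located minimum at ωB97M-V/def2-TZVP//B3LYP-D3(BJ)/def2-SVP in the gas phase came out 7.3 kcal/mol too low.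

What remains is where on the path this structure sits. For that we need bond orders, and bond orders are Wiberg bond orders in the IAO basis and charges are IAO charges, at B3LYP-D3(BJ)/def2-SVP. In these terms C7-C1 has made 36% of its change in bond order at the transition state, while O2-C10 has made 84% of its change in bond order. Over the pair, the two forming and breaking bonds have made 60% of their change in bond order on average. As to the look of the transition state, the blind forecast that the transition state would be central does not hold: the transition state is late.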